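Student: How far does the computed barrier of a step like this one depend on the kind of calculation, and what should I allow for on the next step of its kind?

Tutor: Start with what is drawn in `[H]/[N:8]=[CH:4]/C.N=[C:7]=[CH:6][CH3:1]>>[H]/N=[C:7](/[CH:6]=[CH2:1])[CH:4](C)[NH2:8]`. On C4 sit a methyl group and a hydrogen, and N8 next to it bears a hydrogen of its own. On C6 sit a hydrogen and the methyl carbon C1, which carries H1. C7, next to C6, bears a nitrogen with its own hydrogen. We are looking at one step and at its class. By its class are meant the steps of two public data sets, computed anew, that share its pattern of bonds formed, broken and changed in order between the same elements.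

Now the molecules. One of them, `[H]/[N:8]=[CH:4]/C`, is an imine, with C4-N8 as its carbon-nitrogen double bond. The other, `[CH3:1][CH:6]=[C:7]=N`, is a ketenimine: C7 stands between two double bonds, C7-C6 and the one to its nitrogen. The step joins these two molecules into one.

Two bonds form. C4-C7 links the imine carbon to the central carbon of the ketenimine, and N8-H1 is the new bond to the hydrogen taken from the methyl carbon. One bond breaks, C1-H1. C7-C6 drops to a single bond, C6-C1 rises to a double bond, and C4-N8 drops to a single bond. The double bond from C7 to its nitrogen stands on both sides of the arrow. At the saddle point the reacting atoms C4, C7, C6, C1, H1 and N8 form a ring of six atoms.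

The product, `[H]/N=[C:7](/[CH:6]=[CH2:1])[CH:4](C)[NH2:8]`, has the new C4-C7 link: C7 now bears a vinyl group with C1 as its methylene end, and C4 bears an amino group built on N8.

Gas phase, electronic energies, barriers from the separated molecules; the geometries come from B3LYP-D3(BJ)/def2-SVP.

At B3LYP/def2-SVP this step's barrier is 35.9 kcal/mol, at B3LYP-D3(BJ)/def2-SVP 29.1 kcal/mol: a move by -6.8 kcal/mol.

Of its class 52 steps are computed alike: for them that move has a median of -6.9 kcal/mol, and eight of ten lie between -8.7 kcal/mol and -5.7 kcal/mol: this step lies inside that span.

For a next step of this class computed alike: add the class's median to the barrier at B3LYP/def2-SVP and allow for 1.8 kcal/mol: in eight of ten or more of these steps the sum lay that near the barrier at B3LYP-D3(BJ)/def2-SVP.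

On this step itself 35.9 kcal/mol with the median added gives 29.0 kcal/mol, 0.1 kcal/mol from the 29.1 kcal/mol at B3LYP-D3(BJ)/def2-SVP: within that allowance; taken as it is, the barrier at B3LYP/def2-SVP misses that at B3LYP-D3(BJ)/def2-SVP by 6.8 kcal/mol; this step is itself among the 52 steps counted.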